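What actually changes between the two sides of `CCC(=O)/[C:6]([CH3:7])=[CH:4]/[C:8](C)=[O:9]>>CCC(=O)[C:6](=[CH2:7])/[CH:4]=[C:8](/C)[OH:9]`?

H7-C7 has to break and H7-O9 has to form: H7 passes from the methyl carbon C7 to the carbonyl oxygen O9. The step drawn here, read from left to right, is a [1,5] sigmatropic shift of hydrogen from a methyl group, cis to the carbonyl group, to the oxygen of an enone or enal, giving a dienol.

Take the two molecules in turn. On the left, `CCC(=O)/[C:6]([CH3:7])=[CH:4]/[C:8](C)=[O:9]` is an unsaturated diketone. Its C6 carries the methyl carbon C7, with three hydrogens, and a propanoyl group. C6 is double-bonded to C4, which bears one hydrogen and is joined to the acetyl carbon C8. Besides O9, C8 carries a methyl group.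

On the right, `[CH2:7]=[C:6](/[CH:4]=[C:8](/C)[OH:9])C(=O)CC` is a dienol with a ketone on C6. Its C7 is a methylene end with two hydrogens, and O9 is a hydroxyl oxygen on C8. The double bonds of the drawing change places as well. C7-C6 rises to a double bond, and C6-C4 drops to a single bond. C4-C8 rises to a double bond, and C8-O9 drops to a single bond. Across C4-C8, as drawn, O9 stands cis to C6.

Both levels are run on one set of geometries, from B3LYP-D3(BJ)/def2-SVP; a reaction energy is the difference between the reactant and the product, each at its lowest located minimum; all energies are electronic energies in the gas phase. From M06-2X/def2-TZVP to ωB97M-V/def2-TZVP this step's reaction energy goes from 3.0 kcal/mol to 5.1 kcal/mol: the reaction energy shifts by +2.1 kcal/mol. Within the class, over 153 counted steps, shifts run from +1.5 kcal/mol to +2.0 kcal/mol in eight cases of ten, with a median of +1.8 kcal/mol; this step is among those counted and lies over that span. Given a further step of the class, add 1.8 kcal/mol to the value at M06-2X/def2-TZVP, and the result estimates its reaction energy at ωB97M-V/def2-TZVP, allowing 0.3 kcal/mol, that span's farthest reach from its median; that margin is on the change of level alone. Worked on this step, 3.0 kcal/mol plus 1.8 kcal/mol makes 4.8 kcal/mol; at ωB97M-V/def2-TZVP the calculation gives 5.1 kcal/mol, a gap of 0.3 kcal/mol, inside the margin; a step beyond the span's end nearer the median can still lie inside the margin, which is the span's longer side.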